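`c1cc(Cl)ccc1C(=O)Nc1ccc(cc1O)Nc1[n:4][c:10]([N:6]2[CH2:7][C@H:2]([C@H:3]([CH2:9][CH2:8]2)[OH:1])[CH2:5]N)nc(n1)N1C[C@@H](N)C[C@@H](N)C1`

The part that moves is the ring C2-C7-N6-C8-C9-C3, and a student asks one thing about it: how much energy does this ring need to leave its chair? Here is the molecule: `c1cc(Cl)ccc1C(=O)Nc1ccc(cc1O)Nc1[n:4][c:10]([N:6]2[CH2:7][C@H:2]([C@H:3]([CH2:9][CH2:8]2)[OH:1])[CH2:5]N)nc(n1)N1C[C@@H](N)C[C@@H](N)C1` N6 joins that ring to C10 of the triazine, the aminomethyl arm C5 hangs on C2, and the hydroxyl O1 sits on C3. The rest of the molecule, a second ring bearing amino groups and a long arylamine arm on the triazine, lies outside the moving part. The step is a piperidine ring passing out of its chair. The chair is the one in which C5 on C2 is axial and O1 on C3 is equatorial. A neural network potential named OrbMol v2 yielded coordinates and energies.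

A forecaster saw only the drawing and the motion, and reasoned from them. The forecaster saw N6 bonded to the electron-poor triazine, judged that its lone pair spread into that ring and left N6 nearly planar, and concluded that this flattened corner of the chair removed some torsional cost, putting the barrier a little below that of a plain carbocycle. The axial arm C5 on C2, the forecaster reasoned, had only one real syn-axial hydrogen partner, on C9, and the triazine pressed mainly on C7 and C8 and their hydrogens, so its strain looked modest. The equatorial hydroxyl O1 on C3 seemed able to donate a hydrogen bond to the amine of that arm in the gas phase, which stabilised the starting chair, and the forecaster judged that the twisted form would pay some geometric penalty to keep that contact while relief of the axial strain roughly offset the loss. Passing the half-chair-like transition state meant eclipsing the C2-C3 and C3-C9 bonds and straining the hydrogen bond, which pushed the forecaster toward a barrier slightly under the carbocycle baseline. The twist-boat, with the axial group released and the nitrogen planar, was pictured sitting somewhat less far above the start than in the parent carbocycle.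

Now for the calculation, which followed the ring along its path from start to finish. The potential stands in for ωB97M-V in def2-TZVPD. Take the shapes first. The ring sets out as a chair and finishes as a boat-like form. The ring's puckering amplitude is 0.57 Å in the chair, 0.59 Å at the top and 0.76 Å in the boat-like form. The twist about N6-C10 (zero when flat) measures about 0° at the top. Now the energy, which answers the question. Gas-phase electronic energy is meant, measured from the starting form. The answer is a 10.1 kcal/mol barrier. The path started from a single initial conformer. The guess of 9.5 kcal/mol for the barrier was 0.6 kcal/mol too low. The other end of the path comes next. The second minimum sits 4.8 kcal/mol above the first. From there the ring faces a return barrier of 5.3 kcal/mol. On the end minus the start the forecaster said 4.0 kcal/mol, which is 0.8 kcal/mol too low. One last caution for the student. The opposite chair lies beyond this step and was not computed. A chair with an axial group need not be the lower of the ring's two chairs.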